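`C[n:4]1c[c:9]([CH3:8])[cH:3][n:1]1`

Question: what does replacing the hydrogen on N4 by a methyl group do to the barrier of the methyl shift from C9 to C3 in these two pyrazoles?

Read the structures as drawn. In `C[n:4]1c[c:9]([CH3:8])[cH:3][n:1]1` and in `c1[c:9]([CH3:8])[cH:3][n:1][nH:4]1` the migrating carbon C8 sits on C9, and C3 is the ring neighbour of C9. C9-C8 breaks and C8-C3 forms, with the three reacting carbons making a ring of three atoms at the transition state. The drawn product, `C[N:4]1C=[C+:9][C@@H:3]([CH3:8])[N-:1]1` for the methyl member, carries a formal positive charge on C9 and a formal negative charge on N1. The varied group stands on N4. N4 is bonded to N1 and reaches C9 through one further ring carbon, and it is itself no end of a bond that forms or breaks.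

The forecaster reasoned that whatever steadies the charges growing on C9 and N1 should bring the barrier down. It reasoned that a methyl group would make N4 a better donor toward C9, and that its polarizability should do N1 no harm. The forecaster judged that the effect would stay small, since the group would act at one remove from the reacting carbons.

On the energies, what follows is electronic energy at ωB97M-V/def2-TZVP on geometries from B3LYP-D3(BJ)/def2-SVP in the gas phase wherever nothing else is named, with each barrier counted from the minimum at the reactant end of the path. At this level the barrier of the methyl member lies 2.1 kcal/mol below that of the hydrogen member. On the direction: the forecast that the methyl member would have the lower barrier holds: the barrier for the hydrogen member, 101.5 kcal/mol, is higher than that for the methyl member, 99.4 kcal/mol. On the size: the forecast of 2.0 kcal/mol for the gap by which the methyl member would lie below the other came out 0.1 kcal/mol too small, which counts as a hit.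

Now the two transition states, bond by bond; by bond order is meant the Wiberg bond order in the IAO basis, at B3LYP-D3(BJ)/def2-SVP. C9 is the reacting carbon that N4 can reach. For the bond that breaks there, the calculation gives that C8-C9 at the transition state of the hydrogen member, 1.99 Å, and C9-C8 at the transition state of the methyl member, 1.99 Å, are about the same, and the share of its change in bond order that C8-C9 has made at the transition state of the hydrogen member, 64%, and the share of its change in bond order that C9-C8 has made at the transition state of the methyl member, 63%, are about the same. For the bond that forms at C3, C8-C3 at the transition state of the hydrogen member, 1.81 Å, and that bond at the transition state of the methyl member, 1.81 Å, are about the same, and the share of its change in bond order that C8-C3 has made at the transition state of the hydrogen member, 59%, and that at the transition state of the methyl member, 59%, are about the same. Within each member, at the transition state of the methyl member, C9-C8 and C8-C3 are about equally far along, and C8-C9 and C8-C3 are about equally far along at the transition state of the hydrogen member. As to the place on the path, the transition state is late in both members.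

There remains where the step ends, and at this level the reaction energy in electronic energy between the minima at the two ends of the path at ωB97M-V/def2-TZVP//B3LYP-D3(BJ)/def2-SVP in the gas phase for the hydrogen member, 82.1 kcal/mol, is higher than that for the methyl member, 78.5 kcal/mol. What comes with the barrier in this pair?

In this pair the lower barrier at ωB97M-V/def2-TZVP goes with the lower reaction energy between the minima at the two ends of the path.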